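The forecaster's first thought on seeing `c1ccc([N+:8](=[CH2:4])[O-:9])cc1.c1cc([C:5]#[CH:1])co1>>c1ccc([N:8]2[CH2:4][C:5](c3ccoc3)=[CH:1][O:9]2)cc1` was of the five-membered ring on the right of the arrow. As drawn, from left to right, this step is a 1,3-dipolar cycloaddition of a nitrone to an alkyne. Partner A is `[CH2:4]=[N+:8]([O-:9])c1ccccc1`, which bears C4, N8 and O9, and partner B is `[CH:1]#[C:5]c1ccoc1`, which bears C1 and C5. Two bonds must form: C4 joins C5, the alkyne carbon that bears the furyl group, and O9 joins C1, the terminal alkyne carbon. N8 stays bonded to C4, to O9 and to the phenyl group, so the new ring holds N8, C4, C5, C1 and O9.

How high should the barrier be? The forecaster reasoned that the phenyl group on N8 would delocalize the nitrone and raise the barrier somewhat. It reasoned too that an alkyne would be a less reactive partner than an activated alkene. The forecaster expected both features to push the barrier up.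

How long should the new bonds be at the transition state? The forecaster expected both to be still long there. It expected the carbon-carbon bond to be the shorter of the two, since it mistakenly took the nitrone carbon to carry most of the HOMO coefficient, which in a nitrone is largest on the oxygen. The forecaster reasoned that the furyl group on C5 would stretch the carbon-carbon distance slightly.

What should the transition state look like? The forecaster reasoned that the step would be strongly exothermic, with two sigma bonds made from a pi bond and a dipole. It concluded that the transition state would be early.

Now the energies of the calculation. Here the level is ωB97X-D/def2-TZVP//B3LYP-D3(BJ)/def2-SVP in the gas phase, energies are told in electronic energy and a barrier is measured from the complex of the two partners, save where something else is named. Each partner must pay to take on its shape at the transition state. The electronic distortion energy of partner A at B3LYP-D3(BJ)/def2-SVP in the gas phase, 9.2 kcal/mol, and that of partner B, 9.9 kcal/mol, are about the same. The attraction between the distorted partners enters next, and the 9.2 kcal/mol of electronic energy to distort partner A, the 9.9 kcal/mol of electronic energy to distort partner B and the electronic interaction energy of -12.5 kcal/mol between them add up to the barrier of 6.6 kcal/mol in electronic energy above the separated molecules at B3LYP-D3(BJ)/def2-SVP in the gas phase. For the climb out of the complex, the calculation arrives at a 19.4 kcal/mol barrier at ωB97X-D/def2-TZVP//B3LYP-D3(BJ)/def2-SVP in the gas phase, in electronic energy, above the complex of the two partners. The blind forecast of 22.0 kcal/mol for the barrier in electronic energy above the complex of the two partners at ωB97X-D/def2-TZVP//B3LYP-D3(BJ)/def2-SVP in the gas phase was 2.6 kcal/mol too high.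

Which pair of frontier orbitals lies nearer in energy? Partner A has the HOMO of partner A at -6.2 eV at B3LYP-D3(BJ)/def2-SVP and the LUMO of partner A at -1.6 eV at B3LYP-D3(BJ)/def2-SVP. Partner B has the HOMO of partner B at -6.4 eV at B3LYP-D3(BJ)/def2-SVP and the LUMO of partner B at -0.5 eV at B3LYP-D3(BJ)/def2-SVP. The gap from the HOMO of partner A to the LUMO of partner B at B3LYP-D3(BJ)/def2-SVP, 5.6 eV, is larger than the gap from the HOMO of partner B to the LUMO of partner A at B3LYP-D3(BJ)/def2-SVP, 4.8 eV.

What does the path look like from end to end? The path runs in one stage. The balance of the step is a -44.9 kcal/mol reaction energy at ωB97X-D/def2-TZVP//B3LYP-D3(BJ)/def2-SVP in the gas phase, in electronic energy, between the minima at the two ends of the path.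

Where do the new bonds stand at the saddle point? The optimised structure has C4-C5 at 2.25 Å at the transition state. The forecast of 2.22 Å for C4-C5 was 0.03 Å too short, which counts as a hit. The same structure has O9-C1 at 2.09 Å. The forecast of 2.35 Å for O9-C1 was 0.26 Å too long. The guess that the carbon-carbon bond would be the shorter of the two did not hold. In the finished ring the two distances come to C4-C5 at 1.51 Å at the product end of the path and O9-C1 at 1.35 Å.

How far has the step come at the saddle point? The charges are IAO charges and the bond orders are of Wiberg's kind, in the IAO basis, at B3LYP-D3(BJ)/def2-SVP. The bond order of C4-C5 at the transition state, 0.31, and that of O9-C1, 0.32, are about the same. The bonds that the partners bring along show a bond order of 1.39 for C4-N8 at the transition state, a bond order of 2.45 for C5-C1 and a bond order of 1.22 for N8-O9.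

Charge moves on the reacting atoms as well. On partner A, the path takes C4 from a charge of -0.25 e on C4 at the reactant end of the path to a charge of -0.18 e on C4 at the transition state, and O9 goes from a charge of -0.51 e on O9 at the reactant end of the path to a charge of -0.43 e on O9 at the transition state. On partner B, C5 goes from a charge of -0.04 e on C5 at the reactant end of the path to a charge of -0.09 e on C5 at the transition state, and C1 from a charge of -0.22 e on C1 at the reactant end of the path to a charge of -0.14 e on C1 at the transition state.

The last question is the position of the saddle point along the path. C4-C5 stands at 31% of its change in bond order, and O9-C1 stands at 29% of its change in bond order. At the transition state, C4-C5 and O9-C1 are about equally far along, with a synchronicity of 0.98 at the transition state. On average the two forming bonds stand at 30% of their change in bond order at the transition state. The blind forecast that the transition state would be early holds: this is an early transition state.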